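As drawn in `O=[N+]([O-])c1cccc([N:7]=[N+:6]=[N-:2])c1.N#CC[CH:8]=[CH2:9]>>N#CC[C@@H:8]1[N:2]=[N:6][N:7](c2cccc([N+](=O)[O-])c2)[CH2:9]1`, the azide chain runs N7, N6, N2. N7 carries an aryl ring with a nitro group meta to the azide, and N2 stands at the free end of the chain. On the alkene, C8 bears a methylene link to the cyano group, while C9 is a bare methylene end. The step drawn here, read from left to right, is a 1,3-dipolar cycloaddition of an azide to an alkene.

In the product, N7-C9 and N2-C8 are the new bonds, and a five-membered ring holds N7, N6, N2, C8 and C9. C9-C8 drops to a single bond, and N7-N6 drops to a single bond. The aryl ring stays on N7, and the chain with the cyano group stays on C8.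

The saddle point, where the reacting atoms form a ring of five atoms, and the minima on both sides were optimised at B3LYP-D3(BJ)/def2-SVP in gas phase. Every other level discussed here is a single point on those geometries. How high is the barrier at each level? What does the dispersion term do to it? And what energy separates the two ends of the step?

A convention comes in here: unless the sentence names something else, read every energy as electronic energy at B3LYP-D3(BJ)/def2-SVP in the gas phase and every barrier as measured from the separated molecules.

The shifts come first, each counted from the geometry's own level. Start with the level that differs from it in both the dispersion term and the basis set. Set against B3LYP-D3(BJ)/def2-SVP, B3LYP/6-31G(d)//B3LYP-D3(BJ)/def2-SVP raises the barrier, counted from the separated molecules, by 6.3 kcal/mol; both barriers are in electronic energy in the gas phase. The next level keeps the basis set and leaves out the dispersion term. At B3LYP-D3(BJ)/def2-SVP, in electronic energy, the D3(BJ) dispersion term lowers the barrier, counted from the separated molecules, by 8.3 kcal/mol. The level after that keeps the dispersion term and changes the basis set. Set against B3LYP-D3(BJ)/def2-SVP, B3LYP-D3(BJ)/6-31G(d)//B3LYP-D3(BJ)/def2-SVP lowers the barrier, counted from the separated molecules, by 2.0 kcal/mol; both barriers are in electronic energy in the gas phase. Two levels remain, and they differ from the geometry's own in both functional and basis set. For the first of these, set against B3LYP-D3(BJ)/def2-SVP, M06-2X/def2-TZVP//B3LYP-D3(BJ)/def2-SVP raises the barrier, counted from the separated molecules, by 8.5 kcal/mol; both barriers are in electronic energy in the gas phase. For the second, set against B3LYP-D3(BJ)/def2-SVP, ωB97X-D/6-311+G(d,p)//B3LYP-D3(BJ)/def2-SVP raises the barrier, counted from the separated molecules, by 5.2 kcal/mol; both barriers are in electronic energy in the gas phase.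

Now the barriers themselves, in the same order of levels, with the geometry's own level at the head. With the saddle point and the minima on both sides kept as optimised at B3LYP-D3(BJ)/def2-SVP, the barrier in electronic energy above the separated molecules in the gas phase comes to 11.3 kcal/mol at B3LYP-D3(BJ)/def2-SVP, 17.6 kcal/mol at B3LYP/6-31G(d), 19.6 kcal/mol at B3LYP/def2-SVP, 9.3 kcal/mol at B3LYP-D3(BJ)/6-31G(d), 19.8 kcal/mol at M06-2X/def2-TZVP and 16.5 kcal/mol at ωB97X-D/6-311+G(d,p).

What remains is the energy between the two ends of the step, the ring product against the azide and the alkene. The calculation arrives at a reaction energy that comes to -30.2 kcal/mol in electronic energy between the separate, relaxed molecules of the two sides at B3LYP-D3(BJ)/def2-SVP in the gas phase. Next in the same order stands a reaction energy that comes to -25.3 kcal/mol in electronic energy between the separate, relaxed molecules of the two sides at B3LYP/6-31G(d)//B3LYP-D3(BJ)/def2-SVP in the gas phase. Beside it comes a reaction energy that comes to -23.5 kcal/mol in electronic energy between the separate, relaxed molecules of the two sides at B3LYP/def2-SVP//B3LYP-D3(BJ)/def2-SVP in the gas phase. Then the series has a reaction energy that comes to -32.0 kcal/mol in electronic energy between the separate, relaxed molecules of the two sides at B3LYP-D3(BJ)/6-31G(d)//B3LYP-D3(BJ)/def2-SVP in the gas phase. After that stands a reaction energy that comes to -29.0 kcal/mol in electronic energy between the separate, relaxed molecules of the two sides at M06-2X/def2-TZVP//B3LYP-D3(BJ)/def2-SVP in the gas phase. The series closes with a reaction energy that comes to -33.1 kcal/mol in electronic energy between the separate, relaxed molecules of the two sides at ωB97X-D/6-311+G(d,p)//B3LYP-D3(BJ)/def2-SVP in the gas phase.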